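Which bonds have to change in `CC/[N:5]=[C:3](\c1ccco1)[N:1](C)[C:4](C)=O>>CC[N:5](/[C:3](c1ccco1)=[N:1]/C)[C:4](C)=O`, and what barrier does the calculation give for that change?

One bond has to be made and one has to be broken, both at the acetyl carbon C4: C4-N5 forms and C4-N1 breaks. As drawn, from left to right, this step is a 1,3-shift of an acyl group between the two nitrogens of an amidine.

Start with the reactant, a neutral, open-chain amidine. Its central carbon, C3, is doubly bonded to N5 and singly bonded to N1, and it carries a furan ring, attached through the ring carbon next to the ring oxygen. N5 bears an ethyl group. N1 has three bonds to carbon: one to C3, one to a methyl group and one to C4. C4 is the carbonyl carbon of the acetyl group, and it also bears a methyl group and a doubly bonded oxygen. As drawn, the ethyl group on N5 and the furan ring on C3 stand cis across the double bond between C3 and N5.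

Now the product, an isomer of the reactant. The new C4-N5 bond places the acetyl group on N5, beside the ethyl group, and N1 is left with its methyl group and C3. C3-N5 drops to a single bond, and N1-C3 rises to a double bond. Across this new double bond, the methyl group on N1 stands cis to the furan ring. No hydrogen changes its place, and none of the bonds in the furan ring changes.

On geometries from B3LYP-D3(BJ)/def2-SVP throughout: electronic energies in the gas phase, with barriers from the reactant at its lowest located minimum. 30.6 kcal/mol at B3LYP-D3(BJ)/def2-SVP, 32.6 kcal/mol at ωB97M-V/def2-TZVP: this step's barrier moves by +2.0 kcal/mol between the two. Among the 30 steps of its class computed alike the median move is +1.5 kcal/mol; between +0.6 kcal/mol and +2.7 kcal/mol lie eight of ten: this step lies inside that span. Add the class's median to a barrier at B3LYP-D3(BJ)/def2-SVP: in eight of ten or more of these steps the sum lay within 1.2 kcal/mol of the barrier at ωB97M-V/def2-TZVP; on a next step of the class allow for as much. Held against this step: the sum, 32.1 kcal/mol, lies 0.5 kcal/mol from the barrier at ωB97M-V/def2-TZVP, 32.6 kcal/mol: inside the allowance.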